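Which groups sit on the reacting atoms? The step as drawn is `CCC[C:5](CCC)=[O+:9][O-:4]>>CCC[C:5]1(CCC)[O:9][O:4]1`.

As drawn, from left to right, this step is a closure of a carbonyl oxide to a dioxirane.

C5 carries two propyl chains and a double bond to O9. O9 carries a formal positive charge and a single bond to O4, and O4, bonded to nothing else, carries a formal negative charge.

What stands on the other side? A three-membered ring of one carbon and two oxygen atoms, with no formal charge on any atom.

Which bonds are new, and which are gone? C5-O4 forms and closes the ring. C5-O9 drops to a single bond. No pair of bonded atoms comes apart.

How does the count of neighbours stand at the reacting atoms? C5 has three bonded neighbours in the reactant and four in the product, and O4 has one and then two.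

Each reaction energy is taken between the reactant and the product, each at its lowest located minimum; the energies are electronic, in the gas phase; the geometries come from B3LYP-D3(BJ)/def2-SVP and stay the same at both levels.

From B3LYP-D3(BJ)/def2-SVP to ωB97M-V/def2-TZVP this step's reaction energy goes from -18.9 kcal/mol to -22.9 kcal/mol: the reaction energy shifts by -4.0 kcal/mol.

For this class (32 counted steps), the shift has a median of -4.6 kcal/mol, eight of ten from -5.9 kcal/mol to -3.8 kcal/mol; among those counted, this step lies inside that span.

As to a further step of the class, take 4.6 kcal/mol off the value at B3LYP-D3(BJ)/def2-SVP, and the result estimates that step's reaction energy at ωB97M-V/def2-TZVP; 1.3 kcal/mol is the margin, as far as that span reaches from the median; it is the shift's spread that the margin measures: how near either level comes to the true value is another matter.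

For this step the rule yields -18.9 kcal/mol less 4.6 kcal/mol, that is -23.5 kcal/mol; at ωB97M-V/def2-TZVP the calculation gives -22.9 kcal/mol, 0.6 kcal/mol away, inside the margin; without the median shift the two values lie 4.0 kcal/mol apart.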